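Which bonds change in the step `O=[N+]([O-])c1ccc([C:6]([O:7][CH2:8][CH:2]=[CH2:5])=[NH:1])cc1>>O=[N+]([O-])c1ccc([C:6](=[O:7])[NH:1][CH2:5][CH:2]=[CH2:8])cc1`, and what margin goes with its barrier on a further step of its class? N1-C5 has to be made and O7-C8 has to be broken. As drawn, from left to right, this step is a [3,3]-sigmatropic rearrangement of an allylic imidate to an amide (the Overman type). In the reactant `[CH2:5]=[CH:2][CH2:8][O:7][C:6](=[NH:1])c1ccc([N+](=O)[O-])cc1`, C6 is bonded to O7 by a single bond, to N1 by a double bond, and to a benzene ring that carries a nitro group para to C6. N1 bears one hydrogen and has no other partner beyond C6. O7 holds the allyl chain, in which C8 is a methylene group bonded to O7, C2 is a carbon with one hydrogen, and C5 is the methylene end of the C2-C5 double bond. On the way to the product `[CH2:8]=[CH:2][CH2:5][NH:1][C:6](=[O:7])c1ccc([N+](=O)[O-])cc1`, C6-O7 rises to a double bond and N1-C6 drops to a single bond. C2-C5 drops to a single bond and C8-C2 rises to a double bond. In the product, C6 is the carbonyl carbon of the amide, N1 is bonded to C6, to C5 and to one hydrogen, C5 is a methylene group between N1 and C2, and C8 is the methylene end of the chain. At the saddle point the reacting atoms form a ring of six atoms, and its shape is chair. A barrier is counted from the reactant at its lowest located minimum; all barriers rest on electronic energies from B3LYP-D3(BJ)/def2-SVP; a solvent model enters by single points alone, on the geometries optimised in the gas phase. This step's barrier stands at 34.5 kcal/mol in the gas phase and at 32.2 kcal/mol in a conductor-like polarizable continuum model of acetonitrile, and the shift is -2.3 kcal/mol. Looking at all 395 counted steps of this class, the median of the shifts is -1.9 kcal/mol, and -3.3 kcal/mol to -0.4 kcal/mol is the span of eight in ten; this step is one of the counted; it lies within that span. When a further step of the class is taken up, the barrier in the gas phase less 1.9 kcal/mol serves as the estimate of the one in the conductor-like model of acetonitrile; the margin that goes with the estimate is 1.5 kcal/mol, the span's greatest distance from the median; no error of a continuum model is in that margin, only the spread of the shift; at 1.5 kcal/mol the margin is over half of the median's 1.9 kcal/mol: the rule says which way the barrier shifts rather than how far. For the step at hand, 34.5 kcal/mol less 1.9 kcal/mol gives 32.6 kcal/mol, beside 32.2 kcal/mol computed in the conductor-like model of acetonitrile, so that 0.4 kcal/mol lies between the two, inside the margin; with nothing taken off the gap would be 2.3 kcal/mol.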